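In `COC(=O)C[C@@:1]1(C)[CH2:7][N:8]1[N:6]=O`, C1 carries a methyl group and a methylene that leads on to a methyl ester, C7 is a ring methylene with two hydrogens, and N8 carries the nitroso group, N6 with its oxygen. C1, C7 and N8 make up a three-membered ring. The step as drawn is `COC(=O)C[C@@:1]1(C)[CH2:7][N:8]1[N:6]=O>>COC(=O)C[C:1](C)=[CH2:7].O=[N+:6]=[N-:8]`. The step drawn here, read from left to right, is a cheletropic loss of nitrous oxide from an N-nitrosoaziridine. Reading the two sides against each other, C1-N8 and C7-N8 break, so N8 leaves the ring with N6 and the oxygen. C1-C7 rises to a double bond, which gives the methylene end of the product, and N8-N6 rises to a double bond in the nitrous oxide. The methyl group and the ester side chain on C1 stay as they are.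

As somebody who makes molecules, I want to ask two plain things of this result. How high is the barrier to losing nitrous oxide, and how far does that figure differ from one level of theory to the next? The saddle point and the minima on both sides were optimised at B3LYP-D3(BJ)/def2-SVP, and every other level here is a single point on those structures.

Start with the level of the optimisation. In what follows, energies are given in electronic energy at B3LYP-D3(BJ)/def2-SVP in the gas phase, unless something else is named, and a barrier is counted from the reactant at its lowest located minimum. Getting over the saddle point takes a barrier of 22.5 kcal/mol in electronic energy above the reactant at its lowest located minimum at B3LYP-D3(BJ)/def2-SVP in the gas phase. For the step as a whole, the calculation finds a reaction energy of -21.8 kcal/mol in electronic energy between the separate, relaxed molecules of the two sides at B3LYP-D3(BJ)/def2-SVP in the gas phase.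

What happens when the basis set alone is swapped? That single point returns a barrier of 19.4 kcal/mol in electronic energy above the reactant at its lowest located minimum at B3LYP-D3(BJ)/6-31G(d)//B3LYP-D3(BJ)/def2-SVP in the gas phase. For the whole step it has a reaction energy of -21.3 kcal/mol in electronic energy between the separate, relaxed molecules of the two sides at B3LYP-D3(BJ)/6-31G(d)//B3LYP-D3(BJ)/def2-SVP in the gas phase. Set beside the starting figure, in electronic energy in the gas phase, the change from B3LYP-D3(BJ)/def2-SVP to B3LYP-D3(BJ)/6-31G(d)//B3LYP-D3(BJ)/def2-SVP lowers the barrier, counted from the reactant at its lowest located minimum, by 3.1 kcal/mol.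

The next level carries another functional and another basis set, PBE0-D3(BJ)/def2-TZVP. Its single point puts the saddle point at a barrier of 23.1 kcal/mol in electronic energy above the reactant at its lowest located minimum at PBE0-D3(BJ)/def2-TZVP//B3LYP-D3(BJ)/def2-SVP in the gas phase. The two sides of the step stand apart by a reaction energy of -21.8 kcal/mol in electronic energy between the separate, relaxed molecules of the two sides at PBE0-D3(BJ)/def2-TZVP//B3LYP-D3(BJ)/def2-SVP in the gas phase. Again set beside the starting figure, in electronic energy in the gas phase, the change from B3LYP-D3(BJ)/def2-SVP to PBE0-D3(BJ)/def2-TZVP//B3LYP-D3(BJ)/def2-SVP moves the barrier, counted from the reactant at its lowest located minimum, by 0.6 kcal/mol, which counts as about the same.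

Two levels remain, and they share one functional and differ in basis set. What do they give? With ωB97X-D/6-311+G(d,p), the saddle point stands at a barrier of 25.0 kcal/mol in electronic energy above the reactant at its lowest located minimum at ωB97X-D/6-311+G(d,p)//B3LYP-D3(BJ)/def2-SVP in the gas phase. The whole step comes out with a reaction energy of -20.4 kcal/mol in electronic energy between the separate, relaxed molecules of the two sides at ωB97X-D/6-311+G(d,p)//B3LYP-D3(BJ)/def2-SVP in the gas phase. As a shift, in electronic energy in the gas phase, the change from B3LYP-D3(BJ)/def2-SVP to ωB97X-D/6-311+G(d,p)//B3LYP-D3(BJ)/def2-SVP raises the barrier, counted from the reactant at its lowest located minimum, by 2.5 kcal/mol. The last single point, with ωB97X-D/def2-SVP, yields a barrier of 29.4 kcal/mol in electronic energy above the reactant at its lowest located minimum at ωB97X-D/def2-SVP//B3LYP-D3(BJ)/def2-SVP in the gas phase. Its figure for the whole step is a reaction energy of -16.8 kcal/mol in electronic energy between the separate, relaxed molecules of the two sides at ωB97X-D/def2-SVP//B3LYP-D3(BJ)/def2-SVP in the gas phase. As a shift, in electronic energy in the gas phase, the change from B3LYP-D3(BJ)/def2-SVP to ωB97X-D/def2-SVP//B3LYP-D3(BJ)/def2-SVP raises the barrier, counted from the reactant at its lowest located minimum, by 6.9 kcal/mol.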